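`C[C:2](=O)[C@H:7](C)[C:5](O)=[CH2:8]`

What does the drawing really show, before anyone argues about it? C2 is a carbonyl carbon that carries a methyl group, and it sits on C7. C7 carries a hydrogen and a second methyl group, and its remaining neighbour is C5. C5 bears a hydroxyl group and a double bond to the methylene end, C8. The reaction as drawn is `C[C:2](=O)[C@H:7](C)[C:5](O)=[CH2:8]>>C[C:2](=O)[CH2:8]/[C:5](O)=[CH:7]\C`. On the right, the acetyl group stands on C8, C5 still bears its hydroxyl group, and C7 is a ring-free alkene carbon with its hydrogen and methyl group. C2-C8 forms and C7-C2 breaks, while C7-C5 rises to a double bond and C5-C8 drops to a single bond. At the transition state the reacting atoms C2, C7, C5 and C8 form a ring of four atoms.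

The forecaster reasoned that C2 would have to be bonded to C7 and C8 at once, and it judged such a shift to be difficult. The forecaster thought an acetyl group would be a better migrant than an alkyl group, but it still expected a hard step. It reasoned that the hydroxyl group on C5 would help C2-C8 form. The forecaster judged that the more substituted enol on the right spoke against a late transition state, and it concluded that the transition state would be central. The forecaster expected C7-C2 to give way ahead of C2-C8. There should be no intermediate, so the motion would run through one transition state in one stage.

All of that needs checking. Bond orders are Wiberg bond orders in the IAO basis and charges are IAO charges. For the energies, barriers are counted from the minimum at the reactant end of the path; unless something else is named they are given in electronic energy, in the gas phase, at B3LYP-D3(BJ)/def2-SVP.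

What do C2-C8 and C7-C2 look like on the climb? At 25% of the stretch of the path in which the bonds change the electronic energy at B3LYP-D3(BJ)/def2-SVP in the gas phase is 39.0 kcal/mol above the minimum at the reactant end of the path, with C2-C8 at 2.26 Å (bond order 0.17), C7-C2 at 1.83 Å (0.72).

Where does the transition state lie? The transition state lies at 50% of the stretch of the path in which the bonds change. The blind forecast that the transition state would be central holds: judged by how far the bond changes have come, the transition state is central.

How high is that saddle point? The computed climb comes out as a 55.2 kcal/mol barrier in electronic energy above the minimum at the reactant end of the path at B3LYP-D3(BJ)/def2-SVP in the gas phase. Beside it stands a 59.2 kcal/mol barrier in electronic energy above the minimum at the reactant end of the path at ωB97M-V/def2-TZVP//B3LYP-D3(BJ)/def2-SVP in the gas phase. The blind forecast of 38.0 kcal/mol for the barrier in electronic energy above the minimum at the reactant end of the path at B3LYP-D3(BJ)/def2-SVP in the gas phase came out 17.2 kcal/mol too low.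

Do C2-C8 and C7-C2 change one after the other? C2-C8 is half changed at 53% of the stretch of the path in which the bonds change, and C7-C2 is half changed at 46% of that stretch. The blind forecast that C7-C2 would change before C2-C8 along the path has the numbers leaning in its favour: they put C7-C2 ahead, though not by enough on every measure for a firm call.

How many stages does the path run in? The forecast that the path would run in one stage holds: along the path the bonds change in one stage.

And what is left of C7-C2 on the far side? At 97% of the stretch of the path in which the bonds change the electronic energy at B3LYP-D3(BJ)/def2-SVP in the gas phase is 21.0 kcal/mol above the minimum at the reactant end of the path, with C2-C8 at 1.60 Å (bond order 0.90), C7-C2 at 2.47 Å (0.08). The point at 97% of that stretch is not the path's end: its energy stands 18.8 kcal/mol above the minimum at the product end of the path. The step as a whole carries a 2.2 kcal/mol reaction energy in electronic energy between the minima at the two ends of the path at B3LYP-D3(BJ)/def2-SVP in the gas phase.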